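In `CC(=O)[C:2]#[N+:3][O-:4].CN(C)[CH:5]=[CH2:6]>>CC(=O)[C:2]1=[N:3][O:4][CH2:6][C@@H:5]1N(C)C` two bonds have to be made, C2-C5 and O4-C6, and none has to be broken outright: C2-N3 drops to a double bond and C5-C6 drops to a single bond. Reading the partners one at a time shows where these changes fall. The nitrile oxide `CC(=O)[C:2]#[N+:3][O-:4]` carries an acetyl group on C2, has a triple bond from C2 to N3, and ends in O4, which is bound to N3. As drawn, N3 bears a formal positive charge and O4 a formal negative charge. The enamine `[CH2:6]=[CH:5]N(C)C` has a dimethylamino group on C5, while C6 is the methylene end of its double bond. The three atoms C2, N3 and O4 form a chain with N3 in the middle, so its two ends are open to the two carbons of the alkene unit. C2 takes C5, the carbon with the amino group, and O4 takes C6, the methylene end. The result is `CC(=O)[C:2]1=[N:3][O:4][CH2:6][C@@H:5]1N(C)C`. Its ring has five members, in the order C2, N3, O4, C6, C5. The electron bookkeeping is short: the triple bond gives up one of its two pi bonds, the alkene gives up its only pi bond, and two new single bonds take their place. N3-O4 is drawn as a single bond on both sides, and the product carries no formal charges on N3 and O4. The acetyl group and the dimethylamino group come through unchanged as drawn. C5 now bears a hydrogen, the amino nitrogen and two different ring carbons, which makes it a stereocentre, and the product is drawn with one configuration there. C2-C5 and O4-C6 form in the same step, and at the saddle point the reacting atoms form a ring of five atoms.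

No structure was relaxed in a solvent: each number there rests on single points at the gas-phase geometries and is set against the gas phase; energies are electronic, at B3LYP-D3(BJ)/def2-SVP, the barrier counted from the complex of the two partners; 0.5 kcal/mol or less counts as about the same. The calculation gives this step a barrier of 17.1 kcal/mol in the gas phase. In the conductor-like model acetonitrile lowers the barrier by 0.1 kcal/mol and toluene lowers it by 0.1 kcal/mol: both count as about the same as in the gas phase. In SMD acetonitrile raises the barrier by 0.4 kcal/mol and toluene raises it by 0.7 kcal/mol: the first counts as about the same as in the gas phase. The two continuum models part most for toluene: SMD gives a barrier 0.8 kcal/mol higher than the conductor-like model. The charges are IAO charges. The labelled atoms are C2, N3 and O4 of the nitrile oxide and C5 and C6 of the enamine; at them C2-C5 and O4-C6 form, C2-N3 drops to a double bond and C5-C6 drops to a single bond. The labelled atoms bear 0.33 e less charge, whatever its sign, at the transition state than at the reactant end of the path. In every 100 steps computed alike whose labelled atoms bear over 0.10 e less charge, signs aside, at the transition state, acetonitrile in the conductor-like model lowers the barrier in 31, raises it in 31 and leaves it about the same in 38: this step belongs to the 38 with about the same barrier; in SMD acetonitrile leaves this step's barrier about the same.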